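Notes to self on what "the barrier" means for this step. Start from the drawings. The azide `C=C[N:7]=[N+:3]=[N-:5]` carries a vinyl group on N7, and N5 is its free terminal nitrogen, with N3 between them. The alkene partner `C[C:9]1=[CH:1]C1` is a three-membered ring whose double bond joins C9, which bears a methyl group, and C1, which bears only a hydrogen. In the product `C=C[N:7]1[N:3]=[N:5][C@H:1]2C[C@:9]21C` N7-C9 forms and N5-C1 forms, so a five-membered ring closes onto the three-membered one. The reacting atoms N7, N3, N5, C1 and C9 make up a ring of five atoms at the transition state.

The forecaster reasoned that the double bond in the small ring is forced away from its relaxed shape and that this penalty should vanish once C1 and C9 become tetrahedral. It reasoned that the alkene would already be bent toward the shape needed at the saddle point, so the climb should be easier than for an ordinary alkene. The vinyl group was expected to matter hardly at all, and the methyl group on C9 was expected to add somewhat to the climb. The forecaster thought the step should release a lot of energy, because two pi bonds would be traded for two sigma bonds on top of the relief in the small ring.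

Now the convention: energies are given in electronic energy at ωB97M-V/def2-TZVP//B3LYP-D3(BJ)/def2-SVP in the gas phase, unless something else is named, and a barrier is counted from the separated molecules. For the height of the saddle point, the blind forecast of 12.0 kcal/mol for the barrier in electronic energy above the separated molecules at ωB97M-V/def2-TZVP//B3LYP-D3(BJ)/def2-SVP in the gas phase came out 3.4 kcal/mol too low. The blind forecast of -52.0 kcal/mol for the reaction energy in electronic energy between the separate, relaxed molecules of the two sides at ωB97M-V/def2-TZVP//B3LYP-D3(BJ)/def2-SVP in the gas phase came out 3.9 kcal/mol too high.

Next question: what happens to the number on identical geometries at other levels? Side by side, with the saddle point and the minima on both sides kept as optimised at B3LYP-D3(BJ)/def2-SVP, the barrier in electronic energy above the separated molecules in the gas phase comes to 9.5 kcal/mol at B3LYP-D3(BJ)/def2-SVP, 9.8 kcal/mol at PBE0-D3(BJ)/def2-SVP, 13.6 kcal/mol at ωB97X-D/def2-SVP and 15.4 kcal/mol at ωB97M-V/def2-TZVP. Against the geometry's own level, going from B3LYP-D3(BJ)/def2-SVP to PBE0-D3(BJ)/def2-SVP//B3LYP-D3(BJ)/def2-SVP, in electronic energy in the gas phase, moves the barrier, counted from the separated molecules, by 0.3 kcal/mol, which counts as about the same. For the range-separated functional in the small basis, going from B3LYP-D3(BJ)/def2-SVP to ωB97X-D/def2-SVP//B3LYP-D3(BJ)/def2-SVP, in electronic energy in the gas phase, raises the barrier, counted from the separated molecules, by 4.1 kcal/mol.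

Finally the medium. With the nonpolar continuum, going from the gas phase to a conductor-like polarizable continuum model of toluene at B3LYP-D3(BJ)/def2-SVP, in electronic energy, moves the barrier, counted from the separated molecules, by 0.5 kcal/mol, which counts as about the same. With the polar one, going from the gas phase to a conductor-like polarizable continuum model of acetonitrile at B3LYP-D3(BJ)/def2-SVP, in electronic energy, moves the barrier, counted from the separated molecules, by 0.8 kcal/mol, which counts as about the same.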